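Here is today's reaction on the board: `CO[CH:9]=[C:3]=O.CC(C)[CH:1]=[C:6]=O>>CO[C@H:9]1[C:3](=O)[C@H:1](C(C)C)[C:6]1=O`. Start with the groups, and leave the bonds for a moment. In the left partner, C9 carries a methoxy group and one hydrogen, and a double bond ties it to C3, the central carbon of a ketene, which holds a doubly bonded oxygen. What about the right partner? It is also a ketene: C1 carries an isopropyl group and one hydrogen, and a double bond ties it to C6, which holds the second oxygen. The group on C9 is attached through its oxygen, and the group on C1 is attached through a carbon bearing two methyl groups. Each partner, then, has one end carbon with a substituent and one central carbon with an oxygen.

What does the product tell you? Count round its ring: it has four carbon atoms and no other ring atom, two of them carrying a ketone oxygen and the other two carrying the methoxy and the isopropyl group. Walk round that ring by label and you meet C9, C3, C1 and C6, and then C9 again.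

Which bonds have to change? C9-C6 forms, and C3-C1 forms: each end carbon joins the central carbon of the other partner. C9-C3 drops to a single bond, and C1-C6 drops to a single bond. Nothing leaves, and every atom of both partners ends up in the one product. The calculation treats this as one step, with one saddle point between the complex of the two partners and the product. How high is that saddle point?

Each number in a solvent rests on single points at the gas-phase geometries, in electronic energy at B3LYP-D3(BJ)/def2-SVP, and is set against the gas phase; the barrier is counted from the complex of the two partners; up to 0.5 kcal/mol counts as about the same. For this step the calculation gives a barrier of 19.4 kcal/mol in the gas phase. The methoxy group stays on C9 and the isopropyl group stays on C1 in the product. In the conductor-like model acetonitrile lowers the barrier by 4.8 kcal/mol and toluene lowers it by 2.6 kcal/mol. In SMD acetonitrile lowers the barrier by 4.8 kcal/mol and toluene lowers it by 2.4 kcal/mol. Which of the two continuum models is used, the conductor-like one or SMD, moves the barrier by no more than 0.5 kcal/mol for either solvent. Charges are IAO charges. The labelled atoms are, as drawn, the two end carbons C9 and C1 and the two central ketene carbons C3 and C6; at them C9-C6 and C3-C1 form, and C9-C3 and C1-C6 each drop to a single bond. At the transition state the labelled atoms bear 0.21 e less charge, signs aside, than at the reactant end of the path. Take 100 steps computed alike whose labelled atoms bear over 0.10 e less charge, signs aside, at the transition state: acetonitrile in the conductor-like model lowers the barrier in 31 of them, leaves it about the same in 35 and raises it in 34; this step is among the 31 with the lower barrier; in SMD acetonitrile lowers this step's barrier.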